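In `O=[C:6]1[CH:7]=[C:5](c2ccncc2)[CH2:8]1>>O=[C:6]=[CH:7][C:5](c1ccncc1)=[CH2:8]`, C5 carries a pyridine ring and no hydrogen, C6 carries a carbonyl oxygen, C7 carries one hydrogen and C8 carries two hydrogens. The step drawn here, read from left to right, is an electrocyclic ring opening of a cyclobutenone to a vinylketene. The reactant `O=[C:6]1[CH:7]=[C:5](c2ccncc2)[CH2:8]1` is a four-membered carbocycle that holds a ketone and one ring double bond. The pyridine ring is attached through the ring carbon opposite its nitrogen. In this reactant, C6 is bonded to its oxygen, to C7 and to C8, and the ring double bond joins C7 and C5. C8 is the methylene carbon of the ring, and it links C5 to C6. The product `[CH2:8]=[C:5]([CH:7]=[C:6]=O)c1ccncc1` is an open chain with two cumulated double bonds at C6, one to oxygen and one to C7. C7-C5 joins this ketene unit to a vinyl unit that ends in the methylene carbon C8. C6-C8 is a bond of the ring, so the ring opens when it breaks. C6-C7 rises to a double bond. C5-C8 rises to a double bond as well. C7-C5 drops to a single bond. Reactant and product are isomers. Each reaction energy is taken between the reactant and the product, each at its lowest located minimum; one set of geometries, optimised at B3LYP-D3(BJ)/def2-SVP, serves both levels; all energies are electronic energies in the gas phase. From B3LYP-D3(BJ)/def2-SVP to ωB97M-V/def2-TZVP this step's reaction energy goes from -0.9 kcal/mol to 0.1 kcal/mol, a shift of +1.0 kcal/mol; the reaction energy's sign turns between the two levels. Over 919 counted steps of this class, the shift has its median at +2.6 kcal/mol; +1.2 kcal/mol to +4.1 kcal/mol holds eight of ten; among those counted, this step lies under that span. Given a further step of the class, the class's rule gives that step's reaction energy at ωB97M-V/def2-TZVP as the one at B3LYP-D3(BJ)/def2-SVP plus 2.6 kcal/mol, usually to within 1.5 kcal/mol, as far as that span reaches from the median; that margin is on the change of level alone. This step by the rule: -0.9 kcal/mol plus 2.6 kcal/mol comes to 1.7 kcal/mol, where ωB97M-V/def2-TZVP gives 0.1 kcal/mol; the two values lie 1.6 kcal/mol apart, outside the margin.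

How often such an estimate holds was counted on some computed cases of the class; for further cases it may hold less often.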